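`C=C[N:7]=[N+:5]=[N-:9].COC(C[C:2]#[CH:1])OC>>C=C[n:7]1[n:5][n:9][cH:1][c:2]1CC(OC)OC`

`C[N:7]=[N+:5]=[N-:9].COC(C[C:2]#[CH:1])OC>>COC(C[c:2]1[n:7](C)[n:5][n:9][cH:1]1)OC`

One class holds both reactions shown: taken from left to right as drawn, either one is a 1,3-dipolar cycloaddition of an azide to an alkyne.

Both reactions share one left-hand partner, a terminal alkyne: C1 carries hydrogen, and C2, joined to C1 by the triple bond, carries a methylene group that leads to a carbon with two methoxy groups. Both also share the azide chain of N7, N5 and N9, with a formal positive charge on N5 and a formal negative charge on N9. The vinyl member's left-hand side is this alkyne beside vinyl azide, the methyl member's this alkyne beside methyl azide. On the right-hand side of each stands a single molecule, which holds a five-membered ring of N7, N5, N9, C1 and C2. The new bonds, the same in both members, are N7-C2 and N9-C1. The triple bond between C2 and C1 is gone, and the two formal charges with it. The ring keeps C2 bonded to C1 and N5 bonded to N9. The one change from member to member is the group on N7: a vinyl group in the vinyl member, a methyl group in the methyl member. On each side of each reaction that group sits directly on N7, an atom at which a new bond forms.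

Which member has the lower, that is the more negative, reaction energy is said only for differences above 1.0 kcal/mol; right-hand side less left-hand side, taken between the separate, relaxed molecules of the two sides: that is either member's reaction energy; the reaction energies compared are electronic ones, for the gas phase; reactants and products keep the structures optimised at B3LYP-D3(BJ)/def2-SVP, at whichever level their energy is computed.

At B3LYP-D3(BJ)/def2-SVP the vinyl member shows a reaction energy of -73.1 kcal/mol, the methyl member one of -77.8 kcal/mol; the difference comes to 4.7 kcal/mol, and the lower value belongs to the methyl member.

The vinyl member has a reaction energy of -72.7 kcal/mol at ωB97M-V/def2-TZVP, the methyl member one of -77.2 kcal/mol: a difference of 4.5 kcal/mol, and the methyl member lies lower.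

Run the methyl member's reaction forwards and the vinyl member's backwards, on paper: the energy of that exchange is the methyl member's reaction energy less the vinyl member's.

Putting ωB97M-V/def2-TZVP in place of B3LYP-D3(BJ)/def2-SVP shifts the vinyl member's reaction energy by +0.4 kcal/mol and the methyl member's by +0.6 kcal/mol; the difference reads -4.7 kcal/mol at B3LYP-D3(BJ)/def2-SVP and -4.5 kcal/mol at ωB97M-V/def2-TZVP and so changes by 0.2 kcal/mol.

In this class, where 697 pairs of 504 reactions are counted, signs aside, the median is 0.6 kcal/mol for a reaction energy's shift and 0.4 kcal/mol for a difference's change, and 0.8 kcal/mol bounds the change in eight pairs out of ten; a lower member is named at B3LYP-D3(BJ)/def2-SVP in 438 pairs; at ωB97M-V/def2-TZVP that member stays lower in 398, gives way in none, and the call is too close in 40; this pair was itself counted for the class.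

If a further pair from the class is to be judged, the difference at B3LYP-D3(BJ)/def2-SVP is kept as the estimate at ωB97M-V/def2-TZVP, with 0.8 kcal/mol either way covering eight cases out of ten; of the 438 ranked pairs the ranking survives in 398; one reaction energy alone shifts by 0.6 kcal/mol in the median, more than the 0.4 kcal/mol of a difference but short of double; the accuracy of either level is not what these counts test.

Held against that rule, this pair's difference changes by 0.2 kcal/mol, within the rule's 0.8 kcal/mol; and the methyl member keeps the lower reaction energy from B3LYP-D3(BJ)/def2-SVP to ωB97M-V/def2-TZVP.

How often such an estimate holds was counted on some computed cases of the class; for further cases it may hold less often.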